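`O=c1o[cH:5][cH:7][c:9](-c2ccccc2)[cH:8]1.[CH:3]#[CH:1]>>O=C1O[C@@H:5]2[CH:7]=[C:9](c3ccccc3)[C@H:8]1[CH:3]=[CH:1]2`

`O=c1o[cH:5][cH:7][c:9](-c2ccccc2)[cH:8]1.CO[C:3]#[CH:1]>>CO[C:3]1=[CH:1][C@@H:5]2OC(=O)[C@H:8]1[C:9](c1ccccc1)=[CH:7]2`

Read from left to right, both reactions drawn here are of one class: each is a Diels-Alder reaction of a 2-pyrone with an alkyne.

Both the hydrogen member and the methoxy member start from one and the same pyrone, `O=c1[cH:8][c:9](-c2ccccc2)[cH:7][cH:5]o1`. It is a six-membered ring holding one oxygen, with a carbonyl carbon next to that oxygen. Going round the ring from the oxygen, the atoms are C5, C7, C9 and C8, and C8 is joined back to the carbonyl carbon. C9 carries a phenyl ring. The partner in the hydrogen member is acetylene, `[CH:3]#[CH:1]`, and the partner in the methoxy member is methoxyacetylene, `[CH:1]#[C:3]OC`. In each alkyne the two triple-bonded carbons are C3 and C1.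

The same two bonds form in both reactions: C8-C3 and C5-C1. No bond breaks as drawn. C9-C7 rises to a double bond, C8-C9 drops to a single bond, and C7-C5 drops to a single bond. C3-C1 is a triple bond in the alkyne and a double bond in the product.

The one change is the group on C3: a hydrogen in the hydrogen member, a methoxy group in the methoxy member. C3 gains a bond in the reaction, and the group sits directly on that atom, attached through its oxygen. C1 carries a hydrogen in both.

Each product is a bridged bicyclic lactone, `O=C1O[C@H:5]2[CH:1]=[CH:3][C@@H:8]1[C:9](c1ccccc1)=[CH:7]2` for the hydrogen member and `CO[C:3]1=[CH:1][C@H:5]2[CH:7]=[C:9](c3ccccc3)[C@@H:8]1C(=O)O2` for the methoxy member. C5 and C8 are the bridgeheads, linked by three bridges: the ring oxygen with the carbonyl carbon, C7 with C9, and C1 with C3.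

A barrier means, for both members, the height above the separated molecules; no structure is optimised anew for either level: the geometries are those of B3LYP-D3(BJ)/def2-SVP; the numbers compared are electronic energies in the gas phase; which barrier is the lower is said only for gaps over 1.0 kcal/mol.

For the hydrogen member the barrier at B3LYP-D3(BJ)/def2-SVP is 18.9 kcal/mol, for the methoxy member it is 17.4 kcal/mol; the methoxy member's is the lower by 1.5 kcal/mol.

At B3LYP-D3(BJ)/def2-TZVP, the hydrogen member has a barrier of 22.0 kcal/mol and the methoxy member one of 21.1 kcal/mol: the two lie 0.9 kcal/mol apart, too close to call.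

With the change of level the hydrogen member's barrier moves by +3.1 kcal/mol and the methoxy member's by +3.7 kcal/mol; taken as the methoxy member's barrier less the hydrogen member's, the gap is -1.5 kcal/mol at B3LYP-D3(BJ)/def2-SVP and -0.9 kcal/mol at B3LYP-D3(BJ)/def2-TZVP, a move of 0.6 kcal/mol.

With 533 pairs of 315 reactions of this class counted, the same change of level moves a barrier by 3.7 kcal/mol in the median and a pair's gap by 0.5 kcal/mol, sizes without sign; eight of ten gaps move by 1.0 kcal/mol or less; the order that is called at B3LYP-D3(BJ)/def2-SVP, in 344 pairs, stands at B3LYP-D3(BJ)/def2-TZVP in 296, is turned round in none and is too close to call in 48; this pair is one of those counted.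

If a further pair of this class is in question, take the gap at B3LYP-D3(BJ)/def2-SVP as the estimate of the gap at B3LYP-D3(BJ)/def2-TZVP, usually to within 1.0 kcal/mol; a single barrier is another matter: its median move, 3.7 kcal/mol, is at least twice the gap's, 0.5 kcal/mol; none of these numbers says how accurate either level is.

The gap of this pair moves by 0.6 kcal/mol, which lies within the 1.0 kcal/mol of eight in ten; the order of the two is called at B3LYP-D3(BJ)/def2-SVP and too close to call at B3LYP-D3(BJ)/def2-TZVP.

How often such an estimate holds was counted on some computed cases of the class; for further cases it may hold less often.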